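Notes to self on an oxygen transfer to a double bond. On seeing the structures, the forecaster thought of a single cyclic motion that would carry the terminal peroxide oxygen onto both alkene carbons. The forecaster pictured the proton moving across to the carbonyl oxygen within that same motion. The forecaster reasoned that the methoxy group would feed electron density into the double bond, and that the trifluoromethyl group would pull density out of the oxidant. It reasoned that the oxygen-oxygen bond should be weakened by this and that the departing carboxylate would leave more easily. The forecaster argued that a weak oxygen-oxygen bond would be traded for two carbon-oxygen bonds, so a strong release of energy was expected. From these three points a low barrier was expected. The forecaster inferred that the transition state should therefore come early. The peroxide bond was expected to be stretched only somewhat from its resting length. The proton was expected to sit still essentially on its original oxygen and to be slightly pulled out, since the forecaster thought that proton transfer would trail oxygen transfer.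

Now the bookkeeping from the drawn structures. The whole step is `CO/[CH:9]=[CH:1]/C.FC(F)(F)[C:2](=[O:7])[O:10][OH:6]>>CO[C@H:9]1[C@H:1](C)[O:6]1.FC(F)(F)[C:2]([OH:7])=[O:10]`. For naming, partner A is `C/[CH:1]=[CH:9]/OC`, which bears C1 and C9, and partner B is `[O:7]=[C:2]([O:10][OH:6])C(F)(F)F`, which bears C2, O6, O7, H6 and O10. C1 carries the methyl group and C9 carries the methoxy group. C1-O6 forms and C9-O6 forms, which gives the three-membered ring of `CO[C@@H:9]1[O:6][C@H:1]1C`. O6-O10 breaks. O6-H6 breaks and H6-O7 forms, so the proton ends up on the former carbonyl oxygen of `O=C(O)C(F)(F)F`.

Geometry of the saddle point next, starting with the peroxide bond. The path starts with an O6-O10 distance of 1.43 Å at the reactant end of the path, and the optimised saddle point has an O6-O10 distance of 1.75 Å at the transition state. On that stretch: the forecast of 1.83 Å for O6-O10 was 0.08 Å too long, which counts as a hit.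

Then the proton. The calculation finds an O6-H6 distance of 0.99 Å at the reactant end of the path and an O6-H6 distance of 0.99 Å at the transition state. The forecast of 1.10 Å for O6-H6 was 0.11 Å too long, which counts as a hit. Its destination is still remote, with an H6-O7 distance of 1.81 Å.

For the two new ring bonds, C9-O6 at the transition state, 2.47 Å, is longer than C1-O6, 2.13 Å.

How far has each bond come? A definition is needed here: by bond order is meant the Wiberg bond order in the IAO basis, by charge the IAO charge, at B3LYP-D3(BJ)/def2-SVP. On the breaking side, O6-O10 has covered 39% of the way to its product bond order at the transition state, while O6-H6 has covered -1% of the way to its product bond order. On the forming side, C1-O6 has covered 28% of the way to its product bond order and C9-O6 has covered 12% of the way to its product bond order. For the whole set, the several forming and breaking bonds have made 17% of their change in bond order on average. Where the saddle point lies on the path: the blind forecast that the transition state would be early holds: the transition state is early.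

A note on the shape of the path, to keep for later: the path runs in two stages through a single transition state, with no minimum between them. As for the proton's two bonds, along the path H6-O7 and O6-H6 change together, and along the path O6-H6 lags behind O6-O10.

Electron flow between the two molecules is worth writing down as well. In the computed charges, partner A has given up 0.33 e of charge at the transition state. On the orbital side, the gap from the HOMO of partner B to the LUMO of partner A at B3LYP-D3(BJ)/def2-SVP, 9.7 eV, is larger than the gap from the HOMO of partner A to the LUMO of partner B at B3LYP-D3(BJ)/def2-SVP, 4.3 eV.

Energies now, with the convention stated once: the level is ωB97M-V/def2-TZVP//B3LYP-D3(BJ)/def2-SVP in the gas phase and the energies are given in enthalpy, unless something else is named; a barrier is counted from the separated molecules. The step as a whole has a -55.8 kcal/mol reaction energy in enthalpy between the separate, relaxed molecules of the two sides at ωB97M-V/def2-TZVP//B3LYP-D3(BJ)/def2-SVP in the gas phase. A split of the climb is available too: the electronic distortion energy of partner B at B3LYP-D3(BJ)/def2-SVP in the gas phase, 18.4 kcal/mol, is larger than that of partner A, 1.7 kcal/mol. Set against that cost is an electronic interaction energy of -19.0 kcal/mol between the two distorted partners at the transition state at B3LYP-D3(BJ)/def2-SVP in the gas phase. The height depends on the functional, and I want the spread on one line: with the saddle point and the minima on both sides kept as optimised at B3LYP-D3(BJ)/def2-SVP, the barrier in enthalpy above the separated molecules in the gas phase comes to 1.3 kcal/mol at B3LYP-D3(BJ)/def2-SVP, 13.1 kcal/mol at M06-2X/6-31G(d), 5.2 kcal/mol at PBE0-D3(BJ)/def2-SVP, 12.1 kcal/mol at ωB97X-D/def2-TZVP and 12.4 kcal/mol at ωB97M-V/def2-TZVP. As for the height itself, the blind forecast of 9.0 kcal/mol for the barrier in enthalpy above the separated molecules at ωB97M-V/def2-TZVP//B3LYP-D3(BJ)/def2-SVP in the gas phase was 3.4 kcal/mol too low.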